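The case under discussion is `CO[B:5](OC)[CH2:4]/[CH:1]=[CH:2]\C.FC(F)[CH:3]=[O:8]>>CO[B:5](OC)[O:8][C@H:3](C(F)F)[C@@H:2](C)[CH:1]=[CH2:4]`. As drawn, the boron atom B5 carries two methoxy groups and the methylene carbon C4. C4 is joined to C1, C1 is double-bonded to C2, and C2 bears a methyl group, which stands cis to C4 across that double bond. In the other partner, C3 is the carbonyl carbon of an aldehyde: it carries a hydrogen, a difluoromethyl group and the oxygen O8. Neither partner bears a formal charge.

The product as drawn states what has to happen to these atoms. O8 now stands on boron, so B5-O8 forms. C2, still bearing its methyl group, now stands on C3, so C2-C3 forms. C4 has parted from boron, so C4-B5 breaks. The carbon chain ends in a vinyl group: C1-C4 rises to a double bond and C2-C1 drops to a single bond. At the carbonyl group, O8-C3 drops to a single bond. Two bonds form and one breaks, all in the same step. C2 and C3 are stereocentres in the product, and B5 ends up carrying three oxygens: O8 and those of the two methoxy groups.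

In the calculation, the reacting atoms B5, C4, C1, C2, C3 and O8 form a ring of six atoms at the saddle point, and that ring is a chair. How high the barrier of this step stands, the structures as drawn do not tell.

No structure was relaxed in a solvent: each number there rests on single points at the gas-phase geometries and is set against the gas phase; energies are electronic, at B3LYP-D3(BJ)/def2-SVP, the barrier counted from the complex of the two partners; 0.5 kcal/mol or less counts as about the same. The calculation gives this step a barrier of 8.1 kcal/mol in the gas phase. In the conductor-like model acetonitrile lowers the barrier by 1.0 kcal/mol and toluene lowers it by 0.5 kcal/mol: the second counts as about the same as in the gas phase. In SMD acetonitrile lowers the barrier by 0.9 kcal/mol and toluene lowers it by 0.3 kcal/mol: the second counts as about the same as in the gas phase. For each solvent the two continuum models, the conductor-like one and SMD, give barriers within 0.5 kcal/mol of each other. The charges are IAO charges. The labelled atoms are C1, C2, C3, C4, B5 and O8, the six atoms of the drawn reaction at which C2-C3 and B5-O8 form, C4-B5 breaks, C1-C4 rises to a double bond, and C2-C1 and O8-C3 drop to single bonds. At the transition state the labelled atoms bear 0.20 e less charge, signs aside, than at the reactant end of the path. In every 100 steps computed alike whose labelled atoms bear over 0.10 e less charge, signs aside, at the transition state, acetonitrile in the conductor-like model lowers the barrier in 31, raises it in 33 and leaves it about the same in 36: this step belongs to the 31 with the lower barrier; in SMD acetonitrile lowers this step's barrier.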